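On the alkene `COC(=O)[CH:6]=[C:5](C)C`, the two doubly bonded carbons carry different groups. C6 holds the ester group and one hydrogen, and C5 holds two methyl groups and no hydrogen. The other molecule, `[CH2:4]=[N+:1]=[N-:7]`, is a chain of three atoms: the methylene end C4, the central nitrogen N1 and the terminal nitrogen N7.

Which end of the chain goes to which alkene carbon? Two ways of joining them exist, and each closes a five-membered ring. One path, methoxycarbonyl-bearing carbon at carbon, joins C4 to C6 and N7 to C5: `[CH2:4]=[N+:1]=[N-:7].COC(=O)[CH:6]=[C:5](C)C>>COC(=O)[C@@H:6]1[CH2:4][N:1]=[N:7][C:5]1(C)C`. Its product, `COC(=O)[C@@H:6]1[CH2:4][N:1]=[N:7][C:5]1(C)C`, has the ester-bearing carbon bonded to the methylene carbon and the dimethyl carbon bonded to nitrogen. The rival path, methoxycarbonyl-bearing carbon at nitrogen, joins C4 to C5 and N7 to C6: `[CH2:4]=[N+:1]=[N-:7].COC(=O)[CH:6]=[C:5](C)C>>COC(=O)[C@H:6]1[N:7]=[N:1][CH2:4][C:5]1(C)C`. In its product, `COC(=O)[C@H:6]1[N:7]=[N:1][CH2:4][C:5]1(C)C`, the ester-bearing carbon is bonded to nitrogen and the dimethyl carbon to the methylene carbon. On either path two new bonds form, while C4-N1 and the bond between C5 and C6 each drop to a single bond.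

What should the structures alone suggest? The forecaster reasoned that C4 would be the nucleophilic end of the chain. It reasoned that the ester group would leave C5 as the best accepting site on the alkene. It thought that the two methyl groups on C5 would weaken that contact and raise the barrier. The forecaster judged that orbital matching would outweigh the methyl groups. The forecaster expected that the methoxycarbonyl-bearing carbon at nitrogen path would have the lower barrier.

Energies are given in electronic energy at ωB97M-V/def2-TZVP//B3LYP-D3(BJ)/def2-SVP in the gas phase, unless something else is named, and a barrier is counted from the separated molecules. On the two barriers: the blind forecast that the methoxycarbonyl-bearing carbon at nitrogen path would have the lower barrier does not hold: the barrier in electronic energy above the separated molecules at ωB97M-V/def2-TZVP//B3LYP-D3(BJ)/def2-SVP in the gas phase on the methoxycarbonyl-bearing carbon at nitrogen path, 15.3 kcal/mol, and that on the methoxycarbonyl-bearing carbon at carbon path, 16.2 kcal/mol, are about the same.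

How far have the new bonds come at each saddle point? The bond orders are of Wiberg's kind, in the IAO basis, at B3LYP-D3(BJ)/def2-SVP. On the path that joins C4 to C6, C4-C6 has covered 34% of the way to its product bond order at the transition state of the methoxycarbonyl-bearing carbon at carbon path, and N7-C5 has covered 35% of the way to its product bond order. The two forming bonds have made 34% of their change in bond order on average.

Now the rival path, which joins C4 to C5. Here C4-C5 has covered 42% of the way to its product bond order at the transition state of the methoxycarbonyl-bearing carbon at nitrogen path, and N7-C6 has covered 24% of the way to its product bond order. The two forming bonds have made 33% of their change in bond order on average.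

With both barriers named, what separates them? The barrier in electronic energy above the separated molecules at ωB97M-V/def2-TZVP//B3LYP-D3(BJ)/def2-SVP in the gas phase of the methoxycarbonyl-bearing carbon at carbon path and that of the methoxycarbonyl-bearing carbon at nitrogen path lie 0.9 kcal/mol apart, which counts as about the same. The methoxycarbonyl-bearing carbon at nitrogen path and the methoxycarbonyl-bearing carbon at carbon path lie too close to name a winner.

Where do the two saddle points stand along the way? The transition state is early in both paths, and the mean share of their change in bond order that the two forming bonds have made at the transition state of the methoxycarbonyl-bearing carbon at nitrogen path, 33%, and that at the transition state of the methoxycarbonyl-bearing carbon at carbon path, 34%, are about the same.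

And the balance between the two forming bonds? Next comes synchronicity: the synchronicity at the transition state of the methoxycarbonyl-bearing carbon at nitrogen path, 0.73, is smaller than that at the transition state of the methoxycarbonyl-bearing carbon at carbon path, 0.98. For the path with the uneven pair, at the transition state of the methoxycarbonyl-bearing carbon at nitrogen path, N7-C6 is less advanced than C4-C5.

The two products carry their groups at different ring positions, and the calculation sets them side by side: the reaction energy in electronic energy between the separate, relaxed molecules of the two sides at ωB97M-V/def2-TZVP//B3LYP-D3(BJ)/def2-SVP in the gas phase on the methoxycarbonyl-bearing carbon at carbon path, -38.5 kcal/mol, is lower than that on the methoxycarbonyl-bearing carbon at nitrogen path, -33.2 kcal/mol.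

The same two transition states also come with a second pair of barriers: the barrier in electronic energy above the separated molecules at B3LYP-D3(BJ)/def2-SVP in the gas phase on the methoxycarbonyl-bearing carbon at nitrogen path, 12.3 kcal/mol, and that on the methoxycarbonyl-bearing carbon at carbon path, 13.0 kcal/mol, are about the same.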